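`ClC(Cl)(Cl)[C:6]([O:3][C@H:2](c1ccc(Br)cc1)[CH:4]=[CH2:5])=[NH:8]`

One bond has to be made, N8-C5, and one has to be broken, O3-C2, in the reaction as drawn: `ClC(Cl)(Cl)[C:6]([O:3][C@H:2](c1ccc(Br)cc1)[CH:4]=[CH2:5])=[NH:8]>>ClC(Cl)(Cl)[C:6](=[O:3])[NH:8][CH2:5]/[CH:4]=[CH:2]/c1ccc(Br)cc1`.

The step drawn here, read from left to right, is a [3,3]-sigmatropic rearrangement of an allylic imidate to an amide (the Overman type).

What is the reactant? In `[CH2:5]=[CH:4][C@H:2]([O:3][C:6](=[NH:8])C(Cl)(Cl)Cl)c1ccc(Br)cc1`, C2 is a stereocentre that bears one hydrogen, a para-bromophenyl ring, the oxygen O3 and the alkene carbon C4. C4 is joined by a double bond to C5, a terminal methylene carbon. O3 is also bonded to C6, and C6 carries a trichloromethyl group and a double bond to N8. N8 bears one hydrogen.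

How are the reacting atoms connected? They run as an open chain through the reactant, in the sequence N8, C6, O3, C2, C4, C5, with N8 and C5 at its two ends. At the saddle point these atoms form a ring of six atoms, and the ring is a chair.

What happens to each bond of the chain? O3-C2 breaks and N8-C5 forms. C6-O3 rises to a double bond, while N8-C6 drops to a single bond. C2-C4 rises to a double bond, while C4-C5 drops to a single bond.

What is new in the product? The structure `[O:3]=[C:6]([NH:8][CH2:5]/[CH:4]=[CH:2]/c1ccc(Br)cc1)C(Cl)(Cl)Cl` has a carbonyl group at C6 and an amide nitrogen N8 that bears C5. Its alkene now lies between C2 and C4 and is drawn trans, with the para-bromophenyl ring on C2, which has ceased to be a stereocentre. The trichloromethyl group and the para-bromophenyl ring are drawn unchanged on both sides.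

Geometries from B3LYP-D3(BJ)/def2-SVP; on them electronic energies in the gas phase, barriers from the reactant at its lowest located minimum.

This step's barrier is 28.3 kcal/mol at B3LYP/def2-SVP and 25.4 kcal/mol at B3LYP-D3(BJ)/def2-SVP: it moves by -2.9 kcal/mol. Over 122 steps of the class, computed alike, that change has a median of -3.3 kcal/mol; its middle eight tenths run from -5.6 kcal/mol to -2.0 kcal/mol: this step lies inside that span. A next step of this class computed alike: its barrier at B3LYP/def2-SVP plus the class's median, give or take 2.3 kcal/mol, is what to expect at B3LYP-D3(BJ)/def2-SVP: it held in eight of ten or more of these steps. For this step the sum is 25.0 kcal/mol and the barrier at B3LYP-D3(BJ)/def2-SVP 25.4 kcal/mol: 0.4 kcal/mol apart, within the allowance; taken as it is, the barrier at B3LYP/def2-SVP misses that at B3LYP-D3(BJ)/def2-SVP by 2.9 kcal/mol; this step is itself among the 122 steps counted. With the geometries unchanged, a better level, ωB97M-V/def2-TZVP, gives this step a barrier of 32.5 kcal/mol.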